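`FC(F)(F)[C:9]#[N+:2][O-:7].COC(=O)C1=CC(=O)[CH:3]=[CH:4]C1=O`

The forecaster thought that the trifluoromethyl group on C9 would pull down the orbitals of the dipole. It reasoned that the two carbonyl groups beside the C3-C4 double bond would make that bond poor in electrons as well. That is the starting thought. I pin down the step before I go on.

The step drawn here, read from left to right, is a 1,3-dipolar cycloaddition of a nitrile oxide to an alkene.

Partner A is `[O-:7][N+:2]#[C:9]C(F)(F)F`, which bears N2, O7 and C9, and partner B is `COC(=O)C1=CC(=O)[CH:3]=[CH:4]C1=O`, which bears C3 and C4.

I read the drawing atom by atom. C9 carries the trifluoromethyl group. C9 is triple-bonded to N2 as drawn, and N2 carries O7. N2 has a formal plus charge and O7 a formal minus charge. Partner B is a ring of six atoms. C3 and C4 are neighbours in that ring, joined by a double bond. Each of them is bonded to a ring carbonyl carbon. The ester group stands on the ring carbon next to the carbonyl carbon that holds C4. Two bonds form: C9-C4 and O7-C3. C4-C3 drops to a single bond. C9-N2 is drawn as a double bond on the product side. In the product a new ring of five atoms closes, made of C3, C4, C9, N2 and O7. It stays fused to the six-membered ring.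

I follow the forecaster on the barrier now. The forecaster judged that two electron-poor partners would give an imperfect frontier orbital match. It reasoned that the ring double bond would still be geometrically ideal for the addition. It also expected a penalty in free energy for bringing two molecules together. From these points it guessed one value for the barrier.

Next come the lengths. The forecaster reasoned that the carbon end of the dipole would have the larger orbital coefficient. It expected the carbon-carbon bond to be the more developed one for that reason. It judged that C3 and C4 would be similarly placed between carbonyl groups, so that the two forming bonds should differ only modestly. It guessed a value for C9-C4 and a somewhat greater value for O7-C3.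

Then the look of the saddle point. The forecaster argued that the step would be strongly exergonic, with two sigma bonds forming. It concluded that the transition state should be early, with the forming bonds still long.

That is all of the forecast I need. I turn to the calculation and take the geometry.

The path runs in one stage. I go to the saddle point and take the carbon-carbon contact. The optimised structure has a C9-C4 distance of 2.16 Å at the transition state. The forecast of 2.20 Å for C9-C4 came out 0.04 Å too long, which counts as a hit.

The other contact closes on the oxygen. Across the forming ring, the saddle point holds an O7-C3 distance of 2.38 Å. For the oxygen end, the forecast of 2.35 Å for O7-C3 came out 0.03 Å too short, which counts as a hit.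

I want a yardstick from the closed ring. The path ends with a C9-C4 distance of 1.52 Å at the product end of the path and an O7-C3 distance of 1.47 Å.

How far have the bonds come? The charges are IAO charges and the bond orders are of Wiberg's kind, in the IAO basis, at B3LYP-D3(BJ)/def2-SVP. The saddle point carries C9-C4 with a bond order of 0.31 at the transition state and O7-C3 with a bond order of 0.20. Among the bonds already in place it carries C9-N2 with a bond order of 2.08, C4-C3 with a bond order of 1.54 and O7-N2 with a bond order of 1.48. C9-C4 has covered 32% of the way to its product bond order, and O7-C3 has covered 22% of the way to its product bond order. On average the two forming bonds stand at 27% of their change in bond order. As for the position along the path, the blind forecast that the transition state would be early holds: the saddle point is early.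

Now I need energies. What follows is free energy (low modes after Grimme, 1 M) at ωB97X-D/def2-TZVP on geometries from B3LYP-D3(BJ)/def2-SVP in the gas phase wherever nothing else is named, with each barrier counted from the separated molecules. The whole step comes out with a reaction energy of -24.9 kcal/mol in free energy (low modes after Grimme, 1 M) between the separate, relaxed molecules of the two sides at ωB97X-D/def2-TZVP//B3LYP-D3(BJ)/def2-SVP in the gas phase.

Next I split the electronic climb into its parts. The 16.9 kcal/mol of electronic energy to distort partner A, the 4.2 kcal/mol of electronic energy to distort partner B and the electronic interaction energy of -16.7 kcal/mol between them add up to the barrier of 4.4 kcal/mol in electronic energy above the separated molecules at B3LYP-D3(BJ)/def2-SVP in the gas phase.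

What does a solvent do to that electronic barrier? Going from the gas phase to the SMD (solvation model based on density) continuum model of acetonitrile at B3LYP-D3(BJ)/def2-SVP, in electronic energy, moves the barrier, counted from the separated molecules, by 0.7 kcal/mol, which counts as about the same. Going from the gas phase to the SMD (solvation model based on density) continuum model of toluene at B3LYP-D3(BJ)/def2-SVP, in electronic energy, raises the barrier, counted from the separated molecules, by 1.5 kcal/mol.

I end on the free-energy barrier. With the saddle point and the minima on both sides kept as optimised at B3LYP-D3(BJ)/def2-SVP, the barrier in free energy (low modes after Grimme, 1 M) above the separated molecules in the gas phase comes to 17.2 kcal/mol at B3LYP-D3(BJ)/def2-SVP, 20.9 kcal/mol at M06-2X/6-31G(d), 17.4 kcal/mol at PBE0-D3(BJ)/def2-SVP, 20.9 kcal/mol at ωB97X-D/def2-SVP and 25.0 kcal/mol at ωB97X-D/def2-TZVP. On the height of the climb, the blind forecast of 22.0 kcal/mol for the barrier in free energy (low modes after Grimme, 1 M) above the separated molecules at ωB97X-D/def2-TZVP//B3LYP-D3(BJ)/def2-SVP in the gas phase came out 3.0 kcal/mol too low.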